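How do I work out which end of this azide bonds to which end of this alkene, and how high the barrier is each way?

Let us begin with what is drawn, before any energy comes in. The azide is `COC[N:5]=[N+:1]=[N-:8]` and the alkene is `COC(=O)O[CH:6]=[C:4](C)C`. In the azide the three nitrogens stand in a row: N5 carries the methoxymethyl group, N1 sits in the middle with the formal positive charge, and N8 at the other end carries no group and holds the formal negative charge. In the alkene the double bond joins C4 and C6. C4 bears two methyl groups and no hydrogen. C6 bears one hydrogen and the oxygen of the methyl carbonate group.

Each partner has two ends, which leaves two ways of pairing them. On the path called methyl-bearing carbon at substituted nitrogen, N5-C4 forms and N8-C6 forms: `COC[N:5]=[N+:1]=[N-:8].COC(=O)O[CH:6]=[C:4](C)C>>COC[N:5]1[N:1]=[N:8][C@H:6](OC(=O)OC)[C:4]1(C)C`. On the path called methyl-bearing carbon at terminal nitrogen, N5-C6 forms and N8-C4 forms: `COC[N:5]=[N+:1]=[N-:8].COC(=O)O[CH:6]=[C:4](C)C>>COC[N:5]1[N:1]=[N:8][C:4](C)(C)[C@@H:6]1OC(=O)OC`. Each drawn product holds a five-membered ring of N5, N1, N8, C4 and C6. In each path C4-C6 drops to a single bond, and so does N5-N1. What differs is where the groups land. One product has the carbon with the two methyl groups beside the nitrogen with the methoxymethyl group. The other has that carbon beside the bare N8, and the carbon with the carbonate oxygen beside N5.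

Here is what one would expect from the structures alone. The forecaster reasoned that the azide would be the electron-poor partner and the alkene the electron-rich one. The forecaster argued that the oxygen on C6 would push electron density through the double bond onto C4, and that the two methyl groups would support C4 as it gave up electrons. It reasoned that C4 should then be the nucleophilic end of the alkene, and that N8 should be the end of the azide best able to receive it. The forecaster thought that joining C4 to N5 would bring the two most substituted atoms of the partners together, while the bare N8 should reach C4 with far less trouble. The forecaster expected that the methyl-bearing carbon at terminal nitrogen path would have the lower barrier, and it expected that the two effects would reinforce each other and open a clear gap.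

For the energies, unless something else is named, barriers are counted from the separated molecules and given in electronic energy, in the gas phase, at ωB97M-V/def2-TZVP//B3LYP-D3(BJ)/def2-SVP. As for the two barriers, the blind forecast that the methyl-bearing carbon at terminal nitrogen path would have the lower barrier holds: the barrier in electronic energy above the separated molecules at ωB97M-V/def2-TZVP//B3LYP-D3(BJ)/def2-SVP in the gas phase on the methyl-bearing carbon at substituted nitrogen path, 24.8 kcal/mol, is higher than that on the methyl-bearing carbon at terminal nitrogen path, 19.7 kcal/mol. The blind forecast of 4.0 kcal/mol for the gap by which the methyl-bearing carbon at terminal nitrogen path would lie below the other, both barriers taken in electronic energy above the separated molecules at ωB97M-V/def2-TZVP//B3LYP-D3(BJ)/def2-SVP in the gas phase, came out 1.1 kcal/mol too small, which counts as a hit. The methyl-bearing carbon at terminal nitrogen path is favoured over the methyl-bearing carbon at substituted nitrogen path, of the paths computed, and the barrier in electronic energy above the separated molecules at ωB97M-V/def2-TZVP//B3LYP-D3(BJ)/def2-SVP in the gas phase of the methyl-bearing carbon at substituted nitrogen path lies 5.1 kcal/mol above that of the methyl-bearing carbon at terminal nitrogen path.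

Now follow each path to its transition state and read the forming bonds. Start with the path that joins C4 to N5. The optimised structure there has N5-C4 at 2.18 Å and N8-C6 at 2.12 Å at the transition state of the methyl-bearing carbon at substituted nitrogen path. Then take the path that joins C4 to N8, with N5-C6 at 2.18 Å and N8-C4 at 2.09 Å at the transition state of the methyl-bearing carbon at terminal nitrogen path.

For how far those bonds have come, by bond order is meant the Wiberg bond order in the IAO basis, at B3LYP-D3(BJ)/def2-SVP. The mean share of their change in bond order that the two forming bonds have made at the transition state of the methyl-bearing carbon at terminal nitrogen path, 34%, and that at the transition state of the methyl-bearing carbon at substituted nitrogen path, 34%, are about the same. The transition state is early in both paths. Setting the two forming bonds of a path against each other gives a synchronicity of 0.92 at the transition state of the methyl-bearing carbon at substituted nitrogen path and a synchronicity of 0.87 at the transition state of the methyl-bearing carbon at terminal nitrogen path.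

The products come next, with the ring closed. The reaction energy in electronic energy between the separate, relaxed molecules of the two sides at ωB97M-V/def2-TZVP//B3LYP-D3(BJ)/def2-SVP in the gas phase on the methyl-bearing carbon at terminal nitrogen path, -39.3 kcal/mol, is lower than that on the methyl-bearing carbon at substituted nitrogen path, -32.9 kcal/mol. Finally, the barrier in electronic energy above the separated molecules at B3LYP-D3(BJ)/def2-SVP in the gas phase on the methyl-bearing carbon at substituted nitrogen path, 17.2 kcal/mol, is higher than that on the methyl-bearing carbon at terminal nitrogen path, 12.5 kcal/mol.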